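`C[Si](C)(C)C/[CH:8]=[CH:7]/[CH2:4][N:6]=[N+:1]=[N-:2]`

What is the barrier of the step below, and how does its number depend on the starting point of the count and on the level of theory?

The bond N2-C8 has to be made and the bond N6-C4 has to be broken in the reaction `C[Si](C)(C)C/[CH:8]=[CH:7]/[CH2:4][N:6]=[N+:1]=[N-:2]>>C[Si](C)(C)C[C@@H:8]([CH:7]=[CH2:4])[N:2]=[N+:1]=[N-:6]`. In the reactant, the azide is attached through N6 to the methylene carbon C4, C7 and C8 carry the double bond, and C8 bears the trimethylsilylmethyl group. In the product, the azide is attached through its other terminal nitrogen, N2, to C8, which is now a stereocentre. C4-C7 rises to a double bond and C7-C8 drops to a single bond. C4 ends as the terminal methylene of a vinyl group. N1 stays in the middle of the three nitrogens on both sides of the arrow.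

As drawn, from left to right, this step is a [3,3]-sigmatropic shift of an allylic azide (Winstein rearrangement).

Three things are open. How high does the saddle point lie above the reactant? From which minimum does the count begin? What happens to the number when other levels are applied to the same geometries?

For the energies, the level is ωB97M-V/def2-TZVP//B3LYP-D3(BJ)/def2-SVP in the gas phase and the energies are given in electronic energy, unless something else is named; a barrier is counted from the reactant at its lowest located minimum. For this saddle point the calculation arrives at a barrier in electronic energy above the reactant at its lowest located minimum at ωB97M-V/def2-TZVP//B3LYP-D3(BJ)/def2-SVP in the gas phase that comes to 26.3 kcal/mol.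

Now the starting point. The path from the saddle point ends on the reactant side in a minimum, and that minimum is a starting point of its own. Counted from it, the step has a barrier in electronic energy above the minimum at the reactant end of the path at ωB97M-V/def2-TZVP//B3LYP-D3(BJ)/def2-SVP in the gas phase that comes to 25.5 kcal/mol.

Now the level of theory. The geometries stay as they are, and only the method for the energy changes. With the saddle point and the minima on both sides kept as optimised at B3LYP-D3(BJ)/def2-SVP, the barrier in electronic energy above the reactant at its lowest located minimum in the gas phase comes to 24.5 kcal/mol at B3LYP-D3(BJ)/def2-SVP, 27.7 kcal/mol at PBE0-D3(BJ)/def2-SVP, 30.7 kcal/mol at ωB97X-D/def2-SVP, 28.0 kcal/mol at ωB97X-D/def2-TZVP and 26.3 kcal/mol at ωB97M-V/def2-TZVP.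

The shifts against the geometry's own level come next. Going from B3LYP-D3(BJ)/def2-SVP to PBE0-D3(BJ)/def2-SVP//B3LYP-D3(BJ)/def2-SVP, in electronic energy in the gas phase, raises the barrier, counted from the reactant at its lowest located minimum, by 3.2 kcal/mol. Going from B3LYP-D3(BJ)/def2-SVP to ωB97X-D/def2-SVP//B3LYP-D3(BJ)/def2-SVP, in electronic energy in the gas phase, raises the barrier, counted from the reactant at its lowest located minimum, by 6.2 kcal/mol. Going from B3LYP-D3(BJ)/def2-SVP to ωB97X-D/def2-TZVP//B3LYP-D3(BJ)/def2-SVP, in electronic energy in the gas phase, raises the barrier, counted from the reactant at its lowest located minimum, by 3.5 kcal/mol.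

Where does the step lead? The path ends with a 1.8 kcal/mol reaction energy in electronic energy between the minima at the two ends of the path at B3LYP-D3(BJ)/def2-SVP in the gas phase. The step has a 1.0 kcal/mol reaction energy in electronic energy between the minima at the two ends of the path at ωB97M-V/def2-TZVP//B3LYP-D3(BJ)/def2-SVP in the gas phase.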